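Notes on one cycloaddition, for later. The forecaster had the structures, the bonds that change, the level, the medium and the question, and it had no number from the calculation. The step as drawn: `Clc1ccc([C:6]#[N+:8][S-:2])cc1.Br[C:5]#[CH:3]>>Clc1ccc(-[c:6]2[n:8][s:2][c:5](Br)[cH:3]2)cc1`. As drawn, from left to right, this step is a 1,3-dipolar cycloaddition of a nitrile sulfide to an alkyne. Partner A is `[S-:2][N+:8]#[C:6]c1ccc(Cl)cc1`, which bears S2, C6 and N8, and partner B is `[CH:3]#[C:5]Br`, which bears C3 and C5.

Reading the drawing first. In partner A, C6 is joined to N8 by a triple bond, N8 carries the formal plus charge and S2 carries the formal minus charge. C6 also bears the chlorophenyl group, with the chlorine on the ring carbon opposite that attachment. In partner B, C5 holds the bromine, C3 holds the hydrogen, and a triple bond joins the two. The new bonds are C6-C3 and S2-C5. No bond between N8 and S2 is made or broken. The product has a five-membered ring of one sulfur, one nitrogen and three carbons.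

Now the forecast. The forecaster pictured a fragile dipole meeting a polarized alkyne, and it expected the pair to react readily. The forecaster thought that bending the linear dipole toward its product shape would cost some energy. It reasoned that good orbital overlap on both termini would pay back part of that cost. The forecaster guessed one value for the barrier above the separated molecules. The forecaster reasoned that an aromatic product and a strongly exothermic reaction would mean an early, reactant-like transition state. Both forming bonds should still be long there. The forecaster argued that carbon to carbon bonding would be shorter and tighter, so C6-C3 should get the smaller distance. The larger sulfur with its diffuse lone pairs should begin to bond from further out, so S2-C5 should get the greater distance.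

On to the calculation, geometry before energy. The optimised saddle point carries a single imaginary frequency of 379i cm-1. The path has a single stage.

Start with the new carbon-carbon bond. The optimised structure has a C6-C3 distance of 2.33 Å at the transition state. The forecast of 2.25 Å for C6-C3 is 0.08 Å shorter than the calculated value and counts as a hit. The product end shows a C6-C3 distance of 1.44 Å at the product end of the path.

Now the sulfur end. The saddle point has an S2-C5 distance of 2.77 Å at the transition state. The forecast of 2.55 Å for S2-C5 is 0.22 Å shorter than the calculated value. The product end of this one shows an S2-C5 distance of 1.73 Å at the product end of the path.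

Lengths alone leave the progress of each bond open, so bond orders come next. The bond orders are of Wiberg's kind, in the IAO basis and the charges are IAO charges, at B3LYP-D3(BJ)/def2-SVP. The saddle point has a bond order of 0.22 for C6-C3 at the transition state and a bond order of 0.20 for S2-C5. The two multiple bonds carry a bond order of 2.16 for C6-N8 and a bond order of 2.61 for C3-C5. Turning to the motion across the saddle point, C6-C3 makes up 68% of the stretching of the two forming bonds in the imaginary mode, and S2-C5 makes up 32% of the stretching of the two forming bonds in the imaginary mode.

How far have the forming bonds come? On average the two forming bonds stand at 18% of their change in bond order at the transition state. At the transition state, C6-C3 and S2-C5 are about equally far along. The blind forecast that the transition state would be early holds: the transition state is early.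

Charges, each atom beside its own reactant value. The sulfur end has -0.08 e on S2 at the reactant end of the path, against 0.05 e on S2 at the transition state. The alkyne carbon that meets C6 has -0.22 e on C3 at the reactant end of the path, against -0.26 e on C3 at the transition state.

Energies now. Energies are given in electronic energy at ωB97X-D/def2-TZVP//B3LYP-D3(BJ)/def2-SVP in the gas phase, unless something else is named, and a barrier is counted from the separated molecules. For the frontier orbitals, partner A has the HOMO of partner A at -5.8 eV at B3LYP-D3(BJ)/def2-SVP and the LUMO of partner A at -2.1 eV at B3LYP-D3(BJ)/def2-SVP. Partner B has the HOMO of partner B at -7.4 eV at B3LYP-D3(BJ)/def2-SVP and the LUMO of partner B at 0.0 eV at B3LYP-D3(BJ)/def2-SVP. Pairing them across, the gap from the HOMO of partner A to the LUMO of partner B at B3LYP-D3(BJ)/def2-SVP, 5.8 eV, is larger than the gap from the HOMO of partner B to the LUMO of partner A at B3LYP-D3(BJ)/def2-SVP, 5.3 eV.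

Deforming the partners into their saddle-point shapes has a price, and the electronic distortion energy of partner A at B3LYP-D3(BJ)/def2-SVP in the gas phase, 11.4 kcal/mol, is larger than that of partner B, 8.7 kcal/mol. Against that price stands an electronic interaction energy of -12.1 kcal/mol between the two distorted partners at the transition state at B3LYP-D3(BJ)/def2-SVP in the gas phase. The step as a whole comes to a reaction energy of -88.6 kcal/mol in electronic energy between the separate, relaxed molecules of the two sides at ωB97X-D/def2-TZVP//B3LYP-D3(BJ)/def2-SVP in the gas phase.

Last comes the climb itself. One figure for it is a barrier of 8.1 kcal/mol in electronic energy above the separated molecules at B3LYP-D3(BJ)/def2-SVP in the gas phase. The figure to hold on to is a barrier of 14.0 kcal/mol in electronic energy above the separated molecules at ωB97X-D/def2-TZVP//B3LYP-D3(BJ)/def2-SVP in the gas phase. The blind forecast of 11.0 kcal/mol for the barrier in electronic energy above the separated molecules at ωB97X-D/def2-TZVP//B3LYP-D3(BJ)/def2-SVP in the gas phase lies 3.0 kcal/mol under the calculated value.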